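Notes on this step. What the forecaster could see: `C[CH2:4][CH:8](O)[N:6](C)[N:7]=[O:1]` going to `C/N=N/O` and `C/C=C\O`, the bonds that change, the level and the medium. What it could not see: any number from the calculation.

Reading the structure first. N6 carries a methyl group, C8 and the nitroso unit made of N7 and O1. C8 carries a hydroxyl group and C4, and C4 carries a methyl group and H4. O1-H4 forms, and H4-C4 and N6-C8 break. C8-C4 rises to a double bond, N7-N6 rises to a double bond, and O1-N7 drops to a single bond. H4, C4, C8, N6, N7 and O1 make up the ring of six atoms at the transition state.

Now the forecaster's line of thought, starting with the barrier. The forecaster reasoned that the hydroxyl group on C8 should stabilise the forming enol. It reasoned that the nitroso oxygen should accept the hydrogen much more readily than a carbon end would. The forecaster argued that the nitroso group and the lone pair on N6 should already weaken N6-C8. The forecaster concluded that these effects should bring the barrier noticeably below that of an all-carbon counterpart.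

Then the geometry. The forecaster reasoned that H4-C4 should stretch as in other hydrogen transfers through six-membered rings. It expected N6-C8 to stretch into a partial bond. The forecaster concluded that both bonds should stand near the midpoint of their change and that the transition state should be central.

On to the calculation. Energies are given in electronic energy at M06-2X/def2-TZVP//B3LYP-D3(BJ)/def2-SVP in the gas phase, unless something else is named, and a barrier is counted from the minimum at the reactant end of the path. For the overall change there is a reaction energy in electronic energy between the minima at the two ends of the path at M06-2X/def2-TZVP//B3LYP-D3(BJ)/def2-SVP in the gas phase that comes to 15.1 kcal/mol. The climb to the saddle point comes out as a 53.5 kcal/mol barrier in electronic energy above the minimum at the reactant end of the path at M06-2X/def2-TZVP//B3LYP-D3(BJ)/def2-SVP in the gas phase. The blind forecast of 35.0 kcal/mol for the barrier in electronic energy above the minimum at the reactant end of the path at M06-2X/def2-TZVP//B3LYP-D3(BJ)/def2-SVP in the gas phase lies 18.5 kcal/mol under the calculated value.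

Next, the hydrogen in transit. The optimised structures have an H4-C4 distance of 1.10 Å at the reactant end of the path and then an H4-C4 distance of 1.27 Å at the transition state. The forecast of 1.35 Å for H4-C4 is 0.08 Å longer than the calculated value and counts as a hit. On the receiving side, the new bond to oxygen stands at an O1-H4 distance of 1.34 Å, with an O1-H4 distance of 0.98 Å at the product end of the path.

Across the ring, the bond between nitrogen and carbon comes next: an N6-C8 distance of 1.48 Å at the reactant end of the path, then an N6-C8 distance of 2.24 Å at the transition state. The forecast of 2.05 Å for N6-C8 is 0.19 Å shorter than the calculated value.

How far has each bond come at the saddle point? Charges are IAO charges and bond orders are Wiberg bond orders in the IAO basis, at B3LYP-D3(BJ)/def2-SVP. The computed structure has a bond order of 0.35 for O1-H4 at the transition state, a bond order of 0.51 for H4-C4 and a bond order of 0.28 for N6-C8. The remaining ring bonds have a bond order of 1.26 for C8-C4, a bond order of 1.59 for N7-N6 and a bond order of 1.32 for O1-N7. The migrating hydrogen carries 0.15 e on H4 at the reactant end of the path, then 0.25 e on H4 at the transition state. For the nitrogen that loses its carbon, the pair is -0.06 e on N6 at the reactant end of the path, then -0.23 e on N6 at the transition state.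

Turning bond orders into progress along the path: H4-C4 has covered 45% of the way to its product bond order, and O1-H4 has covered 42% of the way to its product bond order. N6-C8 has covered 70% of the way to its product bond order. That is further along than the forecaster guessed in placing this bond near the midpoint. The path runs in one stage. On average the three forming and breaking bonds stand at 52% of their change in bond order at the transition state. The blind forecast that the transition state would be central holds: the transition state is central.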